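Look at `N[NH:8][C:5](=[O:1])[CH:4]=O` with me and read only what is drawn. N8 carries one hydrogen and a terminal amino group, and it is bonded to the carbonyl carbon C5. C5 bears the oxygen O1 and is joined on its other side to C4, the carbon of an aldehyde group. So two carbonyl carbons sit next to each other, with a nitrogen at one end of the pair.

What has to happen to reach `[C-:5]#[O+:1]` and `N[NH:8][CH:4]=O`? The bond N8-C4 forms. The bond C5-C4 breaks, and the bond N8-C5 breaks as well. C5 leaves with O1 as a diatomic, and the nitrogen ends up on the aldehyde carbon. N8, C5 and C4 make up a three-membered ring of reacting atoms, and O1 stands outside it.

What would you say from the structures alone? A forecaster who saw no numbers reasoned that the lone pair on N8 should lean onto the aldehyde carbon C4. It expected the new contact N8-C4 to change before N8-C5. It pictured a bridging phase and then an expulsion phase, so that the path would run in two stages around one saddle point. The forecaster thought that giving up two bonds against a weak bridge should be costly, and it guessed a barrier on that reasoning. It also reasoned that the stable diatomic would pull the saddle point back from the product side, and it expected a central transition state.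

Now walk the path. Two conventions come before anything else. On energies, barriers are counted from the minimum at the reactant end of the path; unless something else is named they are given in electronic energy, in the gas phase, at B3LYP-D3(BJ)/def2-SVP. On the electronic bookkeeping, the charges are IAO charges and the bond orders are of Wiberg's kind, in the IAO basis.

Where do the three ring atoms stand in the middle of the stretch? Keep your eye on all three ring bonds at once: 50% into the stretch of the path in which the bonds change, the electronic energy at B3LYP-D3(BJ)/def2-SVP in the gas phase stands at 67.1 kcal/mol above the minimum at the reactant end of the path; N8-C4 is 1.69 Å long (bond order 0.55), C5-C4 is 1.64 Å long (0.73), N8-C5 is 1.63 Å long (0.71).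

How high is the top? For the summit the calculation gives a barrier of 68.2 kcal/mol in electronic energy above the minimum at the reactant end of the path at B3LYP-D3(BJ)/def2-SVP in the gas phase. A second functional on the same geometry yields a barrier of 67.8 kcal/mol in electronic energy above the minimum at the reactant end of the path at ωB97M-V/def2-TZVP//B3LYP-D3(BJ)/def2-SVP in the gas phase. On the height of that summit, the blind forecast of 52.0 kcal/mol for the barrier in electronic energy above the minimum at the reactant end of the path at B3LYP-D3(BJ)/def2-SVP in the gas phase was 16.2 kcal/mol too low.

And where on the path is the summit? In the computed path the transition state comes at 55% of the stretch of the path in which the bonds change. The blind forecast that the transition state would be central holds: judged by how far the bond changes have come, the transition state is central.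

Which bond goes when? You have three markers to write down. For the new bond, N8-C4 is half changed at 53% of the stretch of the path in which the bonds change. For the two bonds to C5, N8-C5 is half changed at 55% of that stretch, and C5-C4 is half changed at 64% of that stretch. Turning to the sequence of the two bonds at nitrogen: the blind forecast that N8-C4 would change before N8-C5 along the path stays open: the calculation does not settle it. At the saddle point itself one comparison can be made, namely that at the transition state, C5-C4 is less advanced than N8-C5. As to the number of phases, the blind forecast that the path would run in two stages does not hold: along the path the bonds change in one stage.

Finally, go to the far end and look at what is left between C5 and its two former neighbours: 100% into the stretch of the path in which the bonds change, the electronic energy at B3LYP-D3(BJ)/def2-SVP in the gas phase stands at 17.1 kcal/mol above the minimum at the reactant end of the path; N8-C4 is 1.38 Å long (bond order 1.15), C5-C4 is 2.47 Å long (0.04), N8-C5 is 2.50 Å long (0.07).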